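The forecaster could see the structures, the bonds that change, the level of theory and the medium; it could see no number from the calculation. The step in front of it was this one: `CC(=O)c1ccc(-[n:4]2[n:2][c:7](C)[o:5][c:6]2=O)cc1>>CC(=O)c1ccc([N-:4][N+:2]#[C:7]C)cc1.O=[C:6]=[O:5]`. The step drawn here, read from left to right, is a loss of carbon dioxide from a 1,3,4-oxadiazol-2(3H)-one to a nitrile imine.

Read from the drawing, the reactant `CC(=O)c1ccc(-[n:4]2[n:2][c:7](C)[o:5][c:6]2=O)cc1` holds a five-membered ring of N4, N2, C7, O5 and C6. C6 carries an exocyclic carbonyl oxygen, C7 carries a methyl group, and N4 carries a benzene ring with an acetyl group para to it. Two ring bonds break, C7-O5 and N4-C6. O5 leaves with C6 as carbon dioxide, and the open chain that remains runs from the benzene ring through N4 and N2 to C7 and its methyl group. The drawing gives N4 a negative formal charge and N2 a positive one. What the drawing cannot give is how high the step climbs, how long the two breaking bonds are at the saddle point, or where on the path that saddle point stands.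

The forecaster reasoned that the five-membered ring would be a stable starting point and the nitrile imine a reactive, high-energy product. It expected the step to be markedly uphill in electronic energy, even with carbon dioxide formed. It reasoned that the transition state of such a step would be late and would resemble the products. On the oxygen side, the forecaster thought that breaking C7-O5 would let C7-N2 tighten toward a triple bond. It expected O5 and C6 to take on carbon dioxide character at once. On the nitrogen side, the benzene ring with its acetyl group should spread the negative charge arriving on N4, but the forecaster also reasoned that N4-C6 would start as a stiff amide-type bond. The forecaster expected C7-O5 to run ahead with the greater stretch, and it expected N4-C6 to lag with a moderate one. For the height, the forecaster judged that carbon dioxide loss from a stable ring would demand strong heating, and it reasoned from there to a figure for the barrier.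

Now the optimised geometries. The calculation has C7-O5 measuring 1.36 Å at the reactant end of the path, and the saddle point has C7-O5 measuring 2.27 Å at the transition state. The forecast of 2.15 Å for C7-O5 came out 0.12 Å too short, which counts as a hit. On the side of N4, the optimised structures have N4-C6 measuring 1.39 Å at the reactant end of the path and N4-C6 measuring 1.78 Å at the transition state. The forecast of 1.80 Å for N4-C6 came out 0.02 Å too long, which counts as a hit.

The question of how far each bond has come needs a scale, and charges are IAO charges and bond orders are Wiberg bond orders in the IAO basis, at B3LYP-D3(BJ)/def2-SVP. At the saddle point the computed structure shows C7-O5 with a bond order of 0.16 at the transition state and N4-C6 with a bond order of 0.52. Beside these two stand C7-N2 with a bond order of 2.24 and C6-O5 with a bond order of 1.61. C7-O5 stands at 85% of its change in bond order, and N4-C6 stands at 55% of its change in bond order. On average the two breaking bonds stand at 70% of their change in bond order. The blind forecast that the transition state would be late holds: the transition state is late. At the transition state, C7-O5 is further along than N4-C6. Along the path the bonds change in one stage, with a synchronicity of 0.78 at the transition state.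

For the atoms that leave as carbon dioxide, the reactant end has O5 with a charge of -0.30 e at the reactant end of the path and C6 with a charge of 0.54 e. The saddle point has O5 with a charge of -0.48 e at the transition state and C6 with a charge of 0.59 e.

That leaves the energy of the step. Energies are given in electronic energy at ωB97M-V/def2-TZVP//B3LYP-D3(BJ)/def2-SVP in the gas phase, unless something else is named, and a barrier is counted from the minimum at the reactant end of the path. For the whole step, the calculation yields a reaction energy of 42.8 kcal/mol in electronic energy between the minima at the two ends of the path at ωB97M-V/def2-TZVP//B3LYP-D3(BJ)/def2-SVP in the gas phase. The barrier itself comes next. On the geometries optimised at B3LYP-D3(BJ)/def2-SVP, the saddle point's and those of the minima on both sides, the barrier in electronic energy above the minimum at the reactant end of the path in the gas phase comes to 53.3 kcal/mol at B3LYP-D3(BJ)/def2-SVP, 54.6 kcal/mol at B3LYP-D3(BJ)/6-31G(d), 57.3 kcal/mol at M06-2X/6-311+G(d,p), 61.8 kcal/mol at M06-2X/6-31G(d) and 59.0 kcal/mol at ωB97M-V/def2-TZVP. The blind forecast of 38.0 kcal/mol for the barrier in electronic energy above the minimum at the reactant end of the path at ωB97M-V/def2-TZVP//B3LYP-D3(BJ)/def2-SVP in the gas phase came out 21.0 kcal/mol too low.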